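On seeing `CO[c:9]1[cH:8][cH:6]o[cH:1]1.C/[N:2]=[CH:4]/C1OCCO1>>CO[C:9]1=[CH:8][C@@H:6]2O[C@H:1]1[C@@H:4](C1OCCO1)[N:2]2C`, the forecaster thought that C1 and C6 would be the two ends of a four-carbon unit closing onto C4 and N2 at once. The step drawn here, read from left to right, is a hetero-Diels-Alder reaction of a diene with a heterodienophile. Partner A is `CO[c:9]1[cH:8][cH:6]o[cH:1]1`, which bears C1, C6, C8 and C9, and partner B is `C/[N:2]=[CH:4]/C1OCCO1`, which bears N2 and C4.

Let us read the drawing slowly. Two bonds form, C1-C4 and C6-N2. C9-C8 rises to a double bond, C1-C9, C6-C8 and C4-N2 drop to single bonds, and the ring oxygen of partner A ends up as a bridge between C1 and C6. C9 carries the methoxy group, and C1 is its neighbour in the ring.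

We stay with the forecaster's thinking a little longer, with the board still free of numbers. The forecaster reasoned that the methoxy group should make C1 the end of the diene with the largest electron density. It reasoned that C4 should be the electrophilic end of partner B since it stands bonded to the more electronegative nitrogen. The forecaster expected the pull between those two atoms to make C1-C4 the tighter contact. The forecaster expected C6-N2 to stay long since that pairing joins the less nucleophilic ring end to the less electrophilic nitrogen. The forecaster reasoned that partner B should lack any electron-withdrawing activation and that partner A should pay for giving up the stabilization of its ring. It reasoned that the methoxy group should help by raising the energy level of the diene. The forecaster concluded that the transition state should be central.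

Now we turn to the calculation. The path has a single stage, and the saddle point on it carries a single imaginary frequency of 529i cm-1. The optimised saddle point has a C1-C4 distance of 1.97 Å at the transition state. The forecast of 2.15 Å for C1-C4 proved 0.18 Å too long. At the other forming bond we read a C6-N2 distance of 2.09 Å. The forecast of 2.50 Å for C6-N2 proved 0.41 Å too long. For scale, the end of the path has a C1-C4 distance of 1.57 Å at the product end of the path and a C6-N2 distance of 1.49 Å.

How far have the bonds come? For this question, the charges are IAO charges and the bond orders are of Wiberg's kind, in the IAO basis. At the saddle point we find a C1-C4 bond order of 0.51 at the transition state and a C6-N2 bond order of 0.39. Among the bonds already present we read a C9-C8 bond order of 1.46 and a C4-N2 bond order of 1.39. C1-C4 has covered 55% of the way to its product bond order, and C6-N2 has covered 42% of the way to its product bond order. On average the two forming bonds stand at 48% of their change in bond order, with a synchronicity of 0.87 at the transition state. The blind forecast that the transition state would be central holds: the transition state is central.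

Charge passes between the partners at this point: partner A has given up 0.19 e of charge at the transition state, and partner B has taken up 0.19 e of charge at the transition state. On the orbitals, the gap from the HOMO of partner B to the LUMO of partner A at B3LYP-D3(BJ)/def2-SVP, 7.2 eV, is larger than the gap from the HOMO of partner A to the LUMO of partner B at B3LYP-D3(BJ)/def2-SVP, 5.6 eV.

That leaves the energies. For these, unless something else is named, barriers are counted from the separated molecules and given in electronic energy, in the gas phase, at B3LYP-D3(BJ)/def2-SVP. Over the whole step the calculation arrives at a reaction energy that comes to -9.4 kcal/mol between the separate, relaxed molecules of the two sides, in electronic energy at B3LYP-D3(BJ)/def2-SVP in the gas phase. The climb comes out as a 24.2 kcal/mol barrier above the separated molecules, in electronic energy at B3LYP-D3(BJ)/def2-TZVP//B3LYP-D3(BJ)/def2-SVP in the gas phase. Next stands a 14.8 kcal/mol barrier above the separated molecules, in electronic energy at PBE0-D3(BJ)/def2-SVP//B3LYP-D3(BJ)/def2-SVP in the gas phase. For the partners at the saddle point, the 23.6 kcal/mol of electronic energy to distort partner A, the 17.8 kcal/mol of electronic energy to distort partner B and the electronic interaction energy of -22.7 kcal/mol between them add up to the barrier of 18.7 kcal/mol in electronic energy above the separated molecules at B3LYP-D3(BJ)/def2-SVP in the gas phase. The blind forecast of 19.0 kcal/mol for the barrier in electronic energy above the separated molecules at B3LYP-D3(BJ)/def2-SVP in the gas phase proved 0.3 kcal/mol too high, which counts as a hit.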